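How does this open chain turn into a ring, and how high is the barrier on the way?

Take the two ends of the chain in the reaction as drawn: `O=[C:7]=[CH:3]/[CH:6]=[CH:2]\[CH:9]=[CH:4]\C1OCCO1>>O=[C:7]1[CH:3]=[CH:6][CH:2]=[CH:9][C@H:4]1C1OCCO1`. At one end stands C7, the central carbon of a ketene, with the oxygen doubly bonded on one side and C3 doubly bonded on the other. C7 bears no hydrogen. At the other end stands C4, which carries one hydrogen and a five-membered ring made of three carbons and two oxygens. That ring is attached through its carbon between the two oxygens. C3, C6, C2 and C9 each carry one hydrogen.

Now walk along the chain. C7-C3 is double, C3-C6 single, C6-C2 double, C2-C9 single and C9-C4 double, so double and single bonds alternate from one end to the other. The C6-C2 double bond is drawn cis, with C3 and C9 on the same side of it.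

What do the two ends do to each other? C7-C4 forms, and that is the one new bond of the step: it joins the ends and closes a ring of six carbons. Nothing breaks. The remaining changes run along the chain. C3-C6 rises to a double bond and C2-C9 rises to a double bond. C7-C3 drops to a single bond, C6-C2 drops to a single bond and C9-C4 drops to a single bond. The oxygen stays on C7, which is now the carbon of a ring ketone. C4 ends up with four different neighbours, namely C7, C9, its hydrogen and the five-membered ring, and is a stereocentre. The whole change happens within one molecule, and no atom leaves.

No structure was relaxed in a solvent: each number there rests on single points at the gas-phase geometries and is set against the gas phase; energies are electronic, at B3LYP-D3(BJ)/def2-SVP, the barrier counted from the minimum at the reactant end of the path; 0.5 kcal/mol or less counts as about the same. The calculation gives this ring closure a barrier of 5.9 kcal/mol in the gas phase. The conductor-like model lowers the barrier by 0.1 kcal/mol in acetonitrile and leaves it unchanged to the tenth of a kcal/mol in toluene: both count as about the same as in the gas phase. SMD lowers the barrier by 0.1 kcal/mol in acetonitrile and leaves it unchanged to the tenth of a kcal/mol in toluene: both count as about the same as in the gas phase. The conductor-like model and SMD lie within 0.5 kcal/mol of each other in the barrier, for each solvent. Charges are IAO charges. The labelled atoms are the carbons C7, C3, C6, C2, C9 and C4, the chain from the ketene carbon to the carbon bearing the ring with two oxygens; C7-C4 forms between the chain ends, and C7-C3, C3-C6, C6-C2, C2-C9 and C9-C4 change their bond order. At the transition state the labelled atoms bear 0.13 e less charge, signs aside, than at the reactant end of the path. Of every 100 steps computed alike whose labelled atoms bear over 0.10 e less charge, signs aside, at the transition state, acetonitrile in the conductor-like model lowers the barrier in 31, leaves it about the same in 35 and raises it in 34: this step is one of the 35 with about the same barrier; in SMD acetonitrile leaves this step's barrier about the same.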